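`C[C:9](C)=[N+:1]=[N-:5].CS(=O)(=O)[C:3](C)=[CH2:6]>>CS(=O)(=O)[C@:3]1(C)[N:5]=[N:1][C:9](C)(C)[CH2:6]1`

`C[C:9](C)=[N+:1]=[N-:5].C[C:3](C)=[CH2:6]>>C[C:9]1(C)[N:1]=[N:5][C:3](C)(C)[CH2:6]1`

Read from left to right, both reactions drawn here are of one class: each is a 1,3-dipolar cycloaddition of a diazo compound to an alkene.

Both the methylsulfonyl member and the methyl member begin from one and the same diazo compound: a chain of three atoms, C9, N1 and N5, in which C9 carries two methyl groups, N1 bears the formal positive charge and N5 the formal negative charge. Its partner in each member is an alkene whose double bond joins C6, a methylene end, to C3, and C3 carries one methyl group in both alkenes. The bond changes are the same in the two members. C9-C6 forms, and N5-C3 forms; these new bonds join the two ends of the diazo chain to the two ends of the alkene double bond. C9-N1 drops to a single bond, and C6-C3 drops to a single bond. No atom is lost: each product contains every atom of its two reactants.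

The one group that differs stands on C3, directly on an atom of the new bond N5-C3. In the methylsulfonyl member it is a methylsulfonyl group, attached through its sulfur atom, which also holds two oxygen atoms and a methyl group; in the methyl member it is a methyl group. Each product is a ring of five atoms, running C3, N5, N1, C9, C6, with a nitrogen-nitrogen double bond between N5 and N1. Both substituents of C3 stay on it in the product.

Every barrier below is an electronic energy in the gas phase; gaps of 1.0 kcal/mol or less are left uncalled; either member's barrier starts from the separated molecules; one set of geometries, from B3LYP-D3(BJ)/def2-SVP, serves both levels.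

At M06-2X/def2-TZVP the barrier is 7.2 kcal/mol for the methylsulfonyl member and 15.2 kcal/mol for the methyl member; the methylsulfonyl member's is the lower by 8.0 kcal/mol.

At ωB97M-V/def2-TZVP the calculation gives 5.8 kcal/mol for the methylsulfonyl member and 13.6 kcal/mol for the methyl member: the two lie 7.8 kcal/mol apart, and the methylsulfonyl member has the lower barrier.

Going from M06-2X/def2-TZVP to ωB97M-V/def2-TZVP, the barrier of the methylsulfonyl member moves by -1.4 kcal/mol, that of the methyl member by -1.6 kcal/mol: the gap (the methyl member's barrier less the methylsulfonyl member's) goes from +8.0 kcal/mol to +7.8 kcal/mol and so moves by 0.2 kcal/mol.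

Across 131 counted pairs of 148 reactions in this class, the same change of level moves a barrier by 1.2 kcal/mol in the median and a pair's gap by 0.3 kcal/mol, sizes without sign; eight of ten gaps move by 0.6 kcal/mol or less; where the gap is called at M06-2X/def2-TZVP, in 109 pairs, the order holds at ωB97M-V/def2-TZVP in 108, turns in none and is too close to call in 1; this pair is among those counted.

When a further pair of the class is taken up, the gap at ωB97M-V/def2-TZVP is usually found within 0.6 kcal/mol of the gap at M06-2X/def2-TZVP; the barriers themselves move at least twice as far: 1.2 kcal/mol in the median against 0.3 kcal/mol; none of these numbers says how accurate either level is.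

The gap of this pair moves by 0.2 kcal/mol, which lies within the 0.6 kcal/mol that covers eight cases of ten; and the order stands: the lower barrier is the methylsulfonyl member's at M06-2X/def2-TZVP and at ωB97M-V/def2-TZVP.

How often such an estimate holds was counted on some computed cases of the class; for further cases it may hold less often.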